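`C[C:1](=[CH2:8])[CH2:5][O:7][S@:4](=O)c1ccco1`

Notes for later, on one saddle point and the numbers hanging on it. Start with the drawing. C5 is a methylene carbon carrying O7, and O7 is bonded to S4, which also holds a second oxygen and a furan ring. C1, next to C5, bears a methyl group and is double-bonded to C8, a bare methylene end. So the sulfur is tied through oxygen to one end of the three-carbon row C5, C1, C8, and the other end of that row is open.

The reaction as drawn is `C[C:1](=[CH2:8])[CH2:5][O:7][S@:4](=O)c1ccco1>>C[C:1]([CH2:8][S:4](=O)(c1ccco1)=[O:7])=[CH2:5]`. As drawn, from left to right, this step is a [2,3] rearrangement of an allyl sulfinate to an allyl sulfone.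

On the product side sulfur is bonded directly to carbon and carries two oxygens. C8-S4 forms and C5-O7 breaks. C1-C5 rises to a double bond, C8-C1 drops to a single bond, and O7-S4 rises to a double bond. The methyl group stays on C1 and the furan ring stays on S4. At the transition state the reacting atoms form a ring of five atoms.

What I want pinned down: how high is the barrier of this step, counted from where, and at which level? And where does the step lead?

Convention first: what follows is electronic energy at ωB97M-V/def2-TZVP on geometries from B3LYP-D3(BJ)/def2-SVP in the gas phase, with each barrier counted from the reactant at its lowest located minimum, wherever nothing else is named. For this saddle point the calculation finds a barrier of 40.3 kcal/mol above the reactant at its lowest located minimum, in electronic energy at ωB97M-V/def2-TZVP//B3LYP-D3(BJ)/def2-SVP in the gas phase.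

Now the starting point. One molecule goes in here, and the count begins at a minimum of that molecule. Which minimum, though? The path itself begins at a minimum of its own. The step has a barrier of 36.6 kcal/mol above the minimum at the reactant end of the path, in electronic energy at ωB97M-V/def2-TZVP//B3LYP-D3(BJ)/def2-SVP in the gas phase. Note to self: one saddle point, two numbers, and each is correct for its own starting point.

Next the level, with the geometries left alone. Keeping the structures of the saddle point and of the minima on both sides as B3LYP-D3(BJ)/def2-SVP gave them, the barrier in electronic energy above the reactant at its lowest located minimum in the gas phase is 38.9 kcal/mol at B3LYP-D3(BJ)/def2-SVP, 46.8 kcal/mol at M06-2X/6-31G(d), 40.4 kcal/mol at PBE0-D3(BJ)/def2-SVP, 45.4 kcal/mol at ωB97X-D/def2-SVP and 40.3 kcal/mol at ωB97M-V/def2-TZVP.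

Now the shifts one at a time, each set against the level that made the geometries. Going from B3LYP-D3(BJ)/def2-SVP to PBE0-D3(BJ)/def2-SVP//B3LYP-D3(BJ)/def2-SVP, in electronic energy in the gas phase, raises the barrier, counted from the reactant at its lowest located minimum, by 1.5 kcal/mol. Next, going from B3LYP-D3(BJ)/def2-SVP to ωB97X-D/def2-SVP//B3LYP-D3(BJ)/def2-SVP, in electronic energy in the gas phase, raises the barrier, counted from the reactant at its lowest located minimum, by 6.5 kcal/mol. Then, going from B3LYP-D3(BJ)/def2-SVP to M06-2X/6-31G(d)//B3LYP-D3(BJ)/def2-SVP, in electronic energy in the gas phase, raises the barrier, counted from the reactant at its lowest located minimum, by 7.9 kcal/mol.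

Final question: where does the step lead, from the allylic ester of sulfur to the sulfone? The path has a reaction energy that comes to 3.5 kcal/mol between the minima at the two ends of the path, in electronic energy at B3LYP-D3(BJ)/def2-SVP in the gas phase. The step shows a reaction energy that comes to -11.2 kcal/mol between the minima at the two ends of the path, in electronic energy at ωB97M-V/def2-TZVP//B3LYP-D3(BJ)/def2-SVP in the gas phase.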